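`O=[C:1]1[O:11][C@@H:8]2[CH:5]=[CH:7][C@@:2]1(F)[CH:3]=[CH:4]2>>O=[C:1]=[O:11].F[c:2]1[cH:7][cH:5][cH:8][cH:4][cH:3]1`

`O=[C:1]1[O:11][C@@H:8]2[CH:5]=[CH:7][C@@:2]1(F)[CH:3]=[C:4]2c1ccco1>>O=[C:1]=[O:11].F[c:2]1[cH:7][cH:5][cH:8][c:4](-c2ccco2)[cH:3]1`

One class holds both reactions shown: taken from left to right as drawn, either one is a retro-Diels-Alder loss of carbon dioxide from the bicyclic adduct of a 2-pyrone and an alkyne.

In the hydrogen member and the 2-furyl member alike, C2-C1 and C8-O11 break. On the left-hand side of each stands one bicyclic molecule with C2 and C8 as its bridgeheads, C2 carrying the fluorine. Three bridges join those two atoms: the carbonyl carbon C1 with the ring oxygen O11, the alkene pair C3 and C4, and the alkene pair C7 and C5. On the right-hand side of each stand two molecules: carbon dioxide, made up of C1, O11 and the carbonyl oxygen, and a benzene ring carrying fluorine, made up of C2, C3, C4, C8, C5 and C7. O11-C1 rises to a double bond. C2-C7, C2-C3, C5-C8 and C8-C4 gain double-bond character. C7-C5 and C3-C4, drawn double on the left-hand side, are ring bonds of the benzene ring on the right-hand side. The right-hand side has no link between atoms that are unlinked on the left-hand side.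

The one group that changes is the group on C4: a hydrogen in the hydrogen member, a 2-furyl group in the 2-furyl member. On the left-hand side C4 is an alkene carbon bonded directly to C8, so the group stands next to an atom that has a breaking bond, and neither breaking bond is on C4 itself. On the right-hand side the group stands on the benzene ring between C8 and C3, with C3 separating it from C2, the carbon with the fluorine.

Either member's reaction energy is a difference between the separate, relaxed molecules of the two sides: right-hand side less left-hand side; the same structures, those optimised in the gas phase, are used in both media; the four reaction energies are electronic energies, computed at B3LYP-D3(BJ)/def2-SVP; lower means further towards the negative; at 1.0 kcal/mol or less apart, two reaction energies are too close to call.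

The reaction energies in the gas phase are -53.5 kcal/mol (the hydrogen member) and -51.0 kcal/mol (the 2-furyl member): the hydrogen member is lower in reaction energy by 2.5 kcal/mol.

In a conductor-like polarizable continuum model of acetonitrile the reaction energy of the hydrogen member is -49.8 kcal/mol and that of the 2-furyl member -47.5 kcal/mol; the difference comes to 2.3 kcal/mol, and the lower value belongs to the hydrogen member.

Subtracting the hydrogen member's reaction energy from the 2-furyl member's gives the energy of a formal exchange: the 2-furyl member's reaction forwards, the hydrogen member's backwards.

On going from the gas phase to the conductor-like model of acetonitrile the reaction energy of the hydrogen member shifts by +3.7 kcal/mol, the one of the 2-furyl member by +3.5 kcal/mol; with its sign, the difference is +2.5 kcal/mol before and +2.3 kcal/mol after the change, 0.2 kcal/mol apart.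

For 326 pairs from 245 reactions of the class, the median shift of a reaction energy is 3.1 kcal/mol in size, the median change of a difference 0.3 kcal/mol; eight in ten differences change by 0.5 kcal/mol or less; for the 247 pairs that can be ranked in the gas phase, the ranking in the conductor-like model of acetonitrile is the same in 234, reversed in none and too close to call in 13; this pair is part of that count.

If the pair is a new one of this class, carry the difference in the gas phase over unchanged; eight times out of ten the difference in the conductor-like model of acetonitrile lies within 0.5 kcal/mol of that; of the 247 ranked pairs the ranking survives in 234; the 0.3 kcal/mol of a difference compares with 3.1 kcal/mol for a reaction energy on its own: at least double; whether the continuum model is right in itself, these counts do not say.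

This pair: a change of 0.2 kcal/mol in the difference, within the 0.5 kcal/mol that covers eight pairs in ten; the hydrogen member stays the lower member, in the gas phase and in the conductor-like model of acetonitrile.

How often such an estimate holds was counted on some computed cases of the class; for further cases it may hold less often.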